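The bonds to make and break, by label, all sit in this drawing: `CC(C)(C)/[CH:2]=[N+:5](/C)[O-:4].CC(=O)[C:1]#[CH:3]>>CC(=O)[C:1]1=[CH:3][C@H:2](C(C)(C)C)[N:5](C)[O:4]1`. The step drawn here, read from left to right, is a 1,3-dipolar cycloaddition of a nitrone to an alkyne.

Going through it by label. C2-C3 forms, a new carbon-carbon bond between the nitrone carbon and the alkyne carbon that carries hydrogen. O4-C1 forms, a new carbon-oxygen bond between the nitrone oxygen and the other alkyne carbon. Those are the two new bonds, and nothing is drawn as breaking outright. C2-N5 is the double bond of the nitrone, and it drops to a single bond. C3-C1 goes from a triple bond to a double bond and stays in the product as the one double bond of the ring. N5-O4 is a single line on both sides of the arrow; what differs on the drawing is the formal charges, plus on N5 and minus on O4 in the nitrone, and none in the product.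

Now what each molecule carries at these atoms. In the nitrone, N5 bears a methyl group besides O4 and C2. C2 bears one hydrogen and a tert-butyl group, so the quaternary carbon of that group sits directly on a reacting atom. O4 has no neighbour but N5. The alkyne is a methyl ketone: C1 bears the acetyl group, whose carbonyl carbon sits directly on C1, and C3 bears one hydrogen. The carbonyl group of the acetyl is on no list of changing bonds and comes through as drawn.

The product is a ring of five atoms, running O4, C1, C3, C2, N5 and back to O4. The acetyl group ends up on C1, right beside the ring oxygen O4. C3 keeps its hydrogen and is now joined to C2. C2 keeps the tert-butyl group and its hydrogen and is drawn as a stereocentre with a defined configuration. N5 keeps its methyl group and sits between C2 and O4.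

How far a bond has come means the share that it has made of its change in Wiberg bond order between the path's two ends; energies are electronic, at B3LYP-D3(BJ)/def2-SVP, in the gas phase, counted from the complex of the two partners. 14.9 kcal/mol is the barrier, -45.0 kcal/mol the reaction energy. At the saddle point C2-C3 measures 2.09 Å (bond order 0.39) and O4-C1 measures 2.35 Å (bond order 0.21). There the two forming bonds have come 29% of their way on the mean; in its class, 223 steps computed alike, the median is 31% and eight of ten lie between 28% and 33%: this step lies at the lower edge of that span, within a point of its end. Cut in two at their median reaction energy, -43.3 kcal/mol, these steps part so: the more downhill half has its saddle points at a median of 29%, the other half at 32%: in this class the bonds have come less far at the saddle points of the more downhill steps; this step is of the more downhill half. Three classes computed alike, in the order of their median reaction energies, each with that median and with the median of how far the bonds have come at its saddle points: this step's class, 223 steps: -43.3 kcal/mol, 31%; a transfer of two hydrogens from an amine borane to a carbonyl group, 97 steps: -15.3 kcal/mol, 38%; a 1,3-dipolar cycloaddition of nitrous oxide to an alkene, 71 steps: +0.9 kcal/mol, 42%. Within 3 points of the median of this step's class: there lie eight of ten or more of its steps, and so much a next step of the class has to allow for; less far the more downhill that next step is. At the more reliable ωB97M-V/def2-TZVP the median reaction energy for the 1,3-dipolar cycloaddition of nitrous oxide to an alkene would be about -5 kcal/mol in place of +0.9 kcal/mol, so over half of the steps counted for it are downhill, not uphill.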